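At the transition state, which of the two new carbon-carbon bonds is the shorter: the one at the alkene carbon beside the amide carbonyl, or the one at the alkene carbon carrying the chlorinated ring? The reaction as drawn is `ClC1=C(CCc2c1cccc2)/[CH:1]=[CH:5]/C(NCCCC(=O)OC)=O.[CH:3]1=[CH:2]C[CH:9]=[CH:4]1>>c1cccc2c1C(=C([C@H:1]1[C@@H:5]([C@H:9]3C[C@@H:2]1[CH:3]=[CH:4]3)C(=O)NCCCC(OC)=O)CC2)Cl`. The reaction is a Diels-Alder reaction.

Begin with what the drawing itself gives. In the substrate, the alkene runs between C5 and C1. C5 is bonded to the amide carbonyl carbon, and the amide nitrogen carries a chain of three methylene groups capped by a methyl ester. C1 is bonded to a ring carbon. That carbon belongs to a six-membered ring fused to a benzene ring, and it is double-bonded to the ring carbon bearing chlorine. In the cyclopentadiene, C2 and C9 are joined through the ring methylene, with C3 and C4 between them on the other side.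

Two bonds have to form, C1-C2 and C5-C9. In the product, C5-C1, C2-C3 and C4-C9 have each dropped to a single bond, C3-C4 has risen to a double bond, and the ring methylene bridges C2 and C9.

The two alkene carbons carry different groups. Does that leave the two new bonds at one length at the saddle point, or at two? And what does the step cost in energy? OrbMol v2 (a neural network potential) supplied the energies and structures. The potential was fitted to ωB97M-V/def2-TZVPD. Geometries and energies both include a correction from a small network taught on like steps at the potential's target DFT level.

C5-C9 at the saddle point, 2.23 Å, is longer than C1-C2, 2.13 Å. Throughout, GFN2-xTB yielded charges and Wiberg bond orders. How much bonding do the new contacts carry, and how much double-bond character do the drawn double bonds keep? The two new bonds show a C1-C2 bond order of 0.35 at the transition state and a C5-C9 bond order of 0.32. The alkene bond has a C5-C1 bond order of 1.40. On the diene side stand a C2-C3 bond order of 1.45, a C4-C9 bond order of 1.46 and a C3-C4 bond order of 1.41.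

Which way does charge move between the partners? The cyclopentadiene has given up electron density at the transition state, and the substrate has taken up electron density at the transition state.

Now the cost. For the energies, barriers count from the two partners' complex, as gas-phase electronic energy. This step faces a barrier of 20.4 kcal/mol. Its balance is an energy change of -18.4 kcal/mol, between the two end minima. Just one starting conformer and arrangement of the partners was followed. The carbonyl group on the alkene lies under the diene (endo), and the other approach is not told here.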